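Look at the reactant `C=[C:3](ON)[CH:1]([OH:6])[OH:9]` with me and start with what sits where. C1 carries two hydroxyl groups, through O6 and O9, plus the hydrogen H1, and its fourth bond goes to C3. C3 is an alkene carbon: it is doubly bonded to a terminal methylene group and it also bears an oxygen that is tied to an amino group.

Now read the products. One is `[H]/[O+:6]=[C-:1]\[OH:9]`, which keeps C1, O6 and O9 and is drawn with a negative formal charge on C1 and a positive one on O6. The other is `C=[CH:3]ON`, where C3 holds the former H1 in the place that C1 had. What has to happen, then? C1-C3 breaks, C1-H1 breaks, and C3-H1 forms. In the drawing, C1-O6 rises to a double bond. You see that H1 moves between two carbons that are themselves bonded in the reactant. What does that mean for the saddle point? C1, C3 and H1 form a three-membered ring there, and the carbon-oxygen bonds of C1 lie outside that ring.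

The saddle point and the minima on both sides of it were optimised at B3LYP-D3(BJ)/def2-SVP. Two things are open. How high is the barrier of this step, and how does its value differ at the other levels, each a single point on those same structures?

A word on conventions, which you need at this point: energies are given in electronic energy at B3LYP-D3(BJ)/def2-SVP in the gas phase, unless something else is named, and a barrier is counted from the minimum at the reactant end of the path. For the step as optimised, the calculation gives a 72.8 kcal/mol barrier in electronic energy above the minimum at the reactant end of the path at B3LYP-D3(BJ)/def2-SVP in the gas phase. The two ends of the path are separated by a reaction energy in electronic energy between the minima at the two ends of the path at B3LYP-D3(BJ)/def2-SVP in the gas phase that comes to 30.1 kcal/mol.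

Take the next level by name. Here you get a 78.9 kcal/mol barrier in electronic energy above the minimum at the reactant end of the path at M06-2X/def2-TZVP//B3LYP-D3(BJ)/def2-SVP in the gas phase. As for the shift, set against B3LYP-D3(BJ)/def2-SVP, M06-2X/def2-TZVP//B3LYP-D3(BJ)/def2-SVP raises the barrier, counted from the minimum at the reactant end of the path, by 6.1 kcal/mol, both in electronic energy in the gas phase. For the ends of the path this level has a reaction energy in electronic energy between the minima at the two ends of the path at M06-2X/def2-TZVP//B3LYP-D3(BJ)/def2-SVP in the gas phase that comes to 32.1 kcal/mol.

And the third level? Its single points yield a 78.4 kcal/mol barrier in electronic energy above the minimum at the reactant end of the path at ωB97M-V/def2-TZVP//B3LYP-D3(BJ)/def2-SVP in the gas phase, along with a reaction energy in electronic energy between the minima at the two ends of the path at ωB97M-V/def2-TZVP//B3LYP-D3(BJ)/def2-SVP in the gas phase that comes to 29.9 kcal/mol. For its shift, set against B3LYP-D3(BJ)/def2-SVP, ωB97M-V/def2-TZVP//B3LYP-D3(BJ)/def2-SVP raises the barrier, counted from the minimum at the reactant end of the path, by 5.6 kcal/mol, both in electronic energy in the gas phase.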